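Start with the drawing: `O=c1o[cH:8][c:4](C(F)(F)F)[cH:2][cH:6]1.[CH:9]#[CH:1]>>O=C1O[C@@H:8]2[C:4](C(F)(F)F)=[CH:2][C@H:6]1[CH:9]=[CH:1]2`. In the six-membered ring on the left, C8 carries the ring oxygen, C6 sits next to the carbonyl carbon, and the trifluoromethyl group stands on C4, next to C8. The partner is acetylene, with nothing but hydrogens on C9 and C1. Two bonds form, C6-C9 and C8-C1, and the ester link stays in the product as a bridge.

As drawn, from left to right, this step is a Diels-Alder reaction of a 2-pyrone with an alkyne.

The forecaster thought that disrupting the pyrone ring would cost energy. It reasoned that acetylene would be a poor partner with no activating group. The forecaster judged that the trifluoromethyl group on C4 would lower the electron density of the diene without helping the orbital match much. The forecaster concluded that the barrier should stand above that of an open-chain diene with an alkyne. For the reaction energy, the forecaster argued that trading two pi bonds for two sigma bonds should release energy. It reasoned that the lost stabilisation of the ring and the cost of the bridged bicycle would offset much of that gain. It expected a step that would still run downhill.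

Convention first: what follows is electronic energy at ωB97M-V/def2-TZVP on geometries from B3LYP-D3(BJ)/def2-SVP in the gas phase wherever nothing else is named, with each barrier counted from the separated molecules. The calculation gives a barrier of 22.6 kcal/mol in electronic energy above the separated molecules at ωB97M-V/def2-TZVP//B3LYP-D3(BJ)/def2-SVP in the gas phase. The blind forecast of 28.0 kcal/mol for the barrier in electronic energy above the separated molecules at ωB97M-V/def2-TZVP//B3LYP-D3(BJ)/def2-SVP in the gas phase was 5.4 kcal/mol too high.

The count can also start at the minimum on the reactant side. That zero gives a barrier of 26.4 kcal/mol in electronic energy above the complex of the two partners at ωB97M-V/def2-TZVP//B3LYP-D3(BJ)/def2-SVP in the gas phase. For the gap between the two zeros, counted from the complex of the two partners the barrier in electronic energy at B3LYP-D3(BJ)/def2-SVP in the gas phase is 5.4 kcal/mol higher than counted from the separated molecules. Keep basis-set superposition in mind: with a double-zeta basis, partners that sit close use each other's basis functions, so the complex and the saddle point both come out a few kcal/mol too low relative to the separated molecules.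

Next, the level of theory, with the geometries kept. On the geometries optimised at B3LYP-D3(BJ)/def2-SVP, the saddle point's and those of the minima on both sides, the barrier in electronic energy above the separated molecules in the gas phase comes to 18.4 kcal/mol at B3LYP-D3(BJ)/def2-SVP, 24.4 kcal/mol at B3LYP/6-31G(d), 17.4 kcal/mol at B3LYP-D3(BJ)/6-31G(d), 15.6 kcal/mol at PBE0-D3(BJ)/def2-SVP and 22.6 kcal/mol at ωB97M-V/def2-TZVP. Taking the changes one at a time, in electronic energy in the gas phase, the change from B3LYP-D3(BJ)/def2-SVP to B3LYP/6-31G(d)//B3LYP-D3(BJ)/def2-SVP raises the barrier, counted from the separated molecules, by 6.0 kcal/mol. Then, in electronic energy in the gas phase, the change from B3LYP-D3(BJ)/def2-SVP to B3LYP-D3(BJ)/6-31G(d)//B3LYP-D3(BJ)/def2-SVP moves the barrier, counted from the separated molecules, by 1.0 kcal/mol, which counts as about the same. And in electronic energy in the gas phase, the change from B3LYP-D3(BJ)/def2-SVP to PBE0-D3(BJ)/def2-SVP//B3LYP-D3(BJ)/def2-SVP lowers the barrier, counted from the separated molecules, by 2.8 kcal/mol.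

Continuum solvent comes last, with four models to go through. Going from the gas phase to a conductor-like polarizable continuum model of acetonitrile at B3LYP-D3(BJ)/def2-SVP, in electronic energy, moves the barrier, counted from the separated molecules, by 0.7 kcal/mol, which counts as about the same, and going from the gas phase to the SMD (solvation model based on density) continuum model of acetonitrile at B3LYP-D3(BJ)/def2-SVP, in electronic energy, moves the barrier, counted from the separated molecules, by 0.3 kcal/mol, which counts as about the same. Going from the gas phase to a conductor-like polarizable continuum model of toluene at B3LYP-D3(BJ)/def2-SVP, in electronic energy, moves the barrier, counted from the separated molecules, by 0.4 kcal/mol, which counts as about the same, and going from the gas phase to the SMD (solvation model based on density) continuum model of toluene at B3LYP-D3(BJ)/def2-SVP, in electronic energy, moves the barrier, counted from the separated molecules, by 0.5 kcal/mol, which counts as about the same.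

Now to where the step leads. The step has a reaction energy in electronic energy between the minima at the two ends of the path at B3LYP-D3(BJ)/def2-SVP in the gas phase that comes to -34.2 kcal/mol. It also has a reaction energy in electronic energy between the minima at the two ends of the path at ωB97M-V/def2-TZVP//B3LYP-D3(BJ)/def2-SVP in the gas phase that comes to -37.1 kcal/mol. It shows a reaction energy in electronic energy between the separate, relaxed molecules of the two sides at ωB97M-V/def2-TZVP//B3LYP-D3(BJ)/def2-SVP in the gas phase that comes to -41.0 kcal/mol. The blind forecast of -12.0 kcal/mol for the reaction energy in electronic energy between the separate, relaxed molecules of the two sides at ωB97M-V/def2-TZVP//B3LYP-D3(BJ)/def2-SVP in the gas phase was 29.0 kcal/mol too high.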